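What sits on the reacting atoms of `C[N:6]([CH2:2][CH:8]=[CH2:3])[C:5](C#N)=[CH2:7]`? N6 carries a methyl group and the allyl chain that runs from C2 through C8 to C3. C5 carries a cyano group and is doubly bonded to the methylene end C7. Neither C3 nor C7 bears anything beyond hydrogen. To reach `C/[N:6]=[C:5](\C#N)[CH2:7][CH2:3][CH:8]=[CH2:2]`, C7-C3 forms and N6-C2 breaks. C5-N6 rises to a double bond and C7-C5 drops to a single bond. C2-C8 rises to a double bond and C8-C3 drops to a single bond. The reacting atoms form a ring of six atoms at the transition state, in a chair shape.

What would one expect before any energy is known? The forecaster reasoned that the cyano group should help to spread the partial charge that builds as the nitrogen lone pair pushes toward the new double bond, so that the barrier should lie somewhat below that of an all-carbon analogue. It reasoned that the unsubstituted allyl ends should add no penalty in the chair. For the reaction energy, the forecaster argued that the imine side should be the more stable one, and it thought that the lost conjugation between the enamine and the cyano group would offset part of that gain.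

Which convention must be fixed before a number means anything? Here it is: unless something else is named, an energy here is an electronic energy at ωB97M-V/def2-TZVP on geometries from B3LYP-D3(BJ)/def2-SVP in the gas phase, and a barrier is counted from the reactant at its lowest located minimum. The climb to the chair saddle point comes out as a barrier in electronic energy above the reactant at its lowest located minimum at ωB97M-V/def2-TZVP//B3LYP-D3(BJ)/def2-SVP in the gas phase that comes to 36.8 kcal/mol. The blind forecast of 27.0 kcal/mol for the barrier in electronic energy above the reactant at its lowest located minimum at ωB97M-V/def2-TZVP//B3LYP-D3(BJ)/def2-SVP in the gas phase lies 9.8 kcal/mol under the calculated value. How does the product side stand? The calculation finds a -8.2 kcal/mol reaction energy in electronic energy between the separate, relaxed molecules of the two sides at ωB97M-V/def2-TZVP//B3LYP-D3(BJ)/def2-SVP in the gas phase. On that quantity, the blind forecast of -13.0 kcal/mol for the reaction energy in electronic energy between the separate, relaxed molecules of the two sides at ωB97M-V/def2-TZVP//B3LYP-D3(BJ)/def2-SVP in the gas phase lies 4.8 kcal/mol under the calculated value.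

How far does the quoted barrier depend on the level applied to the same geometries? Side by side, the barrier in electronic energy above the reactant at its lowest located minimum in the gas phase, always with the saddle point and the minima on both sides as optimised at B3LYP-D3(BJ)/def2-SVP, comes to 33.5 kcal/mol at B3LYP-D3(BJ)/def2-SVP, 31.1 kcal/mol at B3LYP/6-31G(d), 32.7 kcal/mol at PBE0-D3(BJ)/def2-TZVP, 36.9 kcal/mol at ωB97X-D/6-311+G(d,p) and 36.8 kcal/mol at ωB97M-V/def2-TZVP. Each can then be held against the geometry's own level. Set against B3LYP-D3(BJ)/def2-SVP, B3LYP/6-31G(d)//B3LYP-D3(BJ)/def2-SVP lowers the barrier, counted from the reactant at its lowest located minimum, by 2.4 kcal/mol, both in electronic energy in the gas phase. Set against B3LYP-D3(BJ)/def2-SVP, PBE0-D3(BJ)/def2-TZVP//B3LYP-D3(BJ)/def2-SVP moves the barrier, counted from the reactant at its lowest located minimum, by 0.8 kcal/mol, which counts as about the same, both in electronic energy in the gas phase. Set against B3LYP-D3(BJ)/def2-SVP, ωB97X-D/6-311+G(d,p)//B3LYP-D3(BJ)/def2-SVP raises the barrier, counted from the reactant at its lowest located minimum, by 3.4 kcal/mol, both in electronic energy in the gas phase.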